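Start with the two diazo partners as drawn: `CC(=O)[CH:6]=[N+:5]=[N-:9]` has an acetyl group on C6, and `COC(=O)C=[N+]=[N-]` has a methoxycarbonyl group on the same atom. A methoxy oxygen stands on the carbonyl carbon of the second where the first has a methyl group. Nothing else differs. Both meet the same alkyne, `[CH:2]#[C:3]CN(C)C(C)=O`, with C2 at its open end and C3 carrying the methylene that leads to the amide nitrogen. For the acetyl member the reaction is drawn as `CC(=O)[CH:6]=[N+:5]=[N-:9].CC(=O)N(C)C[C:3]#[CH:2]>>CC(=O)N(C)C[C:3]1=[CH:2][C@H:6](C(C)=O)[N:5]=[N:9]1`. C6-C2 forms and N9-C3 forms, while C2-C3 drops to a double bond and C6-N5 drops to a single bond. The changed group therefore sits directly on an atom that takes on a new bond.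

The forecaster reasoned that the ketone would pull on C6 harder than the ester, whose alkoxy oxygen would feed electron density back into its own carbonyl. It argued that this pull would bring down the empty orbital of the diazo compound and, mistakenly, that it would leave the starting acetyl compound less comfortable, when such a pull in fact stabilizes a diazo compound by delocalizing the negative charge on its carbon. The forecaster concluded that the acetyl member should have the lower barrier. It assumed that the alkyne would be weakly polarized and that the two groups would be close in character, and it expected the two barriers to lie close together.

Unless something else is named, an energy here is an electronic energy at ωB97M-V/def2-TZVP on geometries from B3LYP-D3(BJ)/def2-SVP in the gas phase and a barrier is counted from the separated molecules. On the order of the two members, the blind forecast that the acetyl member would have the lower barrier holds: the barrier in electronic energy above the separated molecules at ωB97M-V/def2-TZVP//B3LYP-D3(BJ)/def2-SVP in the gas phase for the acetyl member, 16.5 kcal/mol, is lower than that for the methoxycarbonyl member, 18.4 kcal/mol. The blind forecast of 1.2 kcal/mol for the gap by which the acetyl member would lie below the other, both barriers taken in electronic energy above the separated molecules at ωB97M-V/def2-TZVP//B3LYP-D3(BJ)/def2-SVP in the gas phase, came out 0.7 kcal/mol too small, which counts as a hit. Going from one member to the other in the calculation, the barrier in electronic energy above the separated molecules at ωB97M-V/def2-TZVP//B3LYP-D3(BJ)/def2-SVP in the gas phase of the methoxycarbonyl member lies 1.9 kcal/mol above that of the acetyl member.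

Now the two transition states. The bond to ask about is C6-C2, on the atom that carries the changed group, and then N9-C3 at the far end of the diazo unit. The charges are IAO charges and the bond orders are of Wiberg's kind, in the IAO basis, at B3LYP-D3(BJ)/def2-SVP. For these two bonds and the charges on their end atoms, the two members are about the same in the share of its change in bond order that C6-C2 has made, the share of its change in bond order that N9-C3 has made, the charge on C6, the charge on N9, the charge on C2 and the charge on C3, all at the transition state. As for the position along the path, the transition state is early in both members.

The step ends at the ring products, `CC(=O)[C@H]1C=C(CN(C)C(C)=O)N=N1` and `COC(=O)[C@@H]1C=C(CN(C)C(C)=O)N=N1`, and the reaction energy in electronic energy between the separate, relaxed molecules of the two sides at ωB97M-V/def2-TZVP//B3LYP-D3(BJ)/def2-SVP in the gas phase for the acetyl member, -51.4 kcal/mol, and that for the methoxycarbonyl member, -50.7 kcal/mol, are about the same. One further pair of barriers comes from the method that supplied the geometries: the barrier in electronic energy above the separated molecules at B3LYP-D3(BJ)/def2-SVP in the gas phase for the acetyl member, 13.3 kcal/mol, and that for the methoxycarbonyl member, 12.9 kcal/mol, are about the same.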